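The first thing a forecaster would look for in `CO[B:8](OC)[CH2:1][C:7]#[C:2]c1ccoc1.[CH2:6]=[O:3]>>CO[B:8](OC)[O:3][CH2:6][C:2](c1ccoc1)=[C:7]=[CH2:1]` is the ring that the reacting atoms can close. The step drawn here, read from left to right, is a propargylboration of an aldehyde, in which the far end of the triple bond takes the carbonyl carbon over a ring of six. Partner A is `CO[B:8]([CH2:1][C:7]#[C:2]c1ccoc1)OC`, which bears C1, C2, C7 and B8, and partner B is `[CH2:6]=[O:3]`, which bears O3 and C6.

Read from the drawing, B8 carries two methoxy groups and the methylene carbon C1. C1 is joined to C7, C7 is tied to C2 by a triple bond, and C2 bears the furan ring. Formaldehyde supplies C6 and O3, joined by a double bond. Two bonds form, C2-C6 and B8-O3, and one breaks, C1-B8. Counting round the drawing, B8, O3, C6, C2, C7 and C1 make up the ring of six atoms. In the product O3-C6 drops to a single bond and C7-C1 rises to a double bond. C2-C7 is drawn double there, with C7 as the middle carbon of two cumulated double bonds.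

The forecaster reasoned that the two methoxy groups would act as donors and dampen the Lewis acidity of B8. That attenuation should raise the barrier relative to a bare or dialkyl boron. The forecaster judged that formaldehyde should pay no penalty at C6 as the least encumbered carbonyl partner. The figure for the barrier was expected to come from weighing the attenuated acidity against the unencumbered electrophile. For the geometry, the forecaster pictured the coordination of O3 to B8 as the organizing interaction. It expected B8-O3 to lie clearly below a non-bonded contact and above its length in the product borate ester. Breaking of C1-B8 was thought to lag the approach of oxygen to boron. C1-B8 should then be stretched only moderately beyond a normal length. The forecaster concluded that boron-oxygen formation in front and carbon-carbon formation behind would balance overall and that the transition state should be central.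

Now the calculation, beginning with the energy of the step. What follows is electronic energy at ωB97X-D/def2-SVP on geometries from B3LYP-D3(BJ)/def2-SVP in the gas phase wherever nothing else is named, with each barrier counted from the complex of the two partners. On the height of the climb, the barrier in electronic energy above the complex of the two partners in the gas phase, always with the saddle point and the minima on both sides as optimised at B3LYP-D3(BJ)/def2-SVP, comes to 8.7 kcal/mol at B3LYP-D3(BJ)/def2-SVP, 10.9 kcal/mol at B3LYP-D3(BJ)/def2-TZVP, 7.8 kcal/mol at M06-2X/6-31G(d), 13.2 kcal/mol at ωB97X-D/def2-TZVP and 11.4 kcal/mol at ωB97X-D/def2-SVP. The blind forecast of 17.0 kcal/mol for the barrier in electronic energy above the complex of the two partners at ωB97X-D/def2-SVP//B3LYP-D3(BJ)/def2-SVP in the gas phase was 5.6 kcal/mol too high. The step as a whole comes out with a reaction energy in electronic energy between the minima at the two ends of the path at ωB97X-D/def2-SVP//B3LYP-D3(BJ)/def2-SVP in the gas phase that comes to -41.5 kcal/mol.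

Reshaping each partner for the saddle point has its price, and the electronic distortion energy of partner B at B3LYP-D3(BJ)/def2-SVP in the gas phase, 7.8 kcal/mol, is smaller than that of partner A, 38.9 kcal/mol. Set against that price is an electronic interaction energy of -46.4 kcal/mol between the two distorted partners at the transition state at B3LYP-D3(BJ)/def2-SVP in the gas phase. Which pairing of frontier orbitals lies closer? The gap from the HOMO of partner A to the LUMO of partner B at B3LYP-D3(BJ)/def2-SVP, 4.6 eV, is smaller than the gap from the HOMO of partner B to the LUMO of partner A at B3LYP-D3(BJ)/def2-SVP, 7.3 eV.

The next question concerns the electrons and the bonds themselves. By bond order is meant the Wiberg bond order in the IAO basis, by charge the IAO charge, at B3LYP-D3(BJ)/def2-SVP. Partner A has taken up 0.07 e of charge at the transition state, and partner B has given up 0.07 e of charge at the transition state. The carbonyl oxygen shows a charge of -0.37 e on O3 at the reactant end of the path and a charge of -0.32 e on O3 at the transition state. Its neighbour in the carbonyl group shows a charge of 0.16 e on C6 at the reactant end of the path and a charge of 0.09 e on C6 at the transition state.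

How far has each bond come at the saddle point? The optimised structure has B8-O3 with a bond order of 0.67, C1-B8 with a bond order of 0.66 and C2-C6 with a bond order of 0.29. B8-O3 has made 61% of its change in bond order. C2-C6 has made 29% of its change in bond order, and C1-B8 has made 29% of its change in bond order. On average the three forming and breaking bonds stand at 39% of their change in bond order. The blind forecast that the transition state would be central does not hold: the transition state is early.

Along the path the bonds change in one stage. As for the sequence, along the path B8-O3 changes before C2-C6, and along the path B8-O3 changes before C1-B8. Along the path C2-C6 and C1-B8 change together.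

The distances can now be taken one bond at a time. The new carbon-carbon link shows C2-C6 measuring 2.21 Å at the transition state, with C2-C6 measuring 1.52 Å at the product end of the path. At the boron-oxygen link the calculation has B8-O3 measuring 1.57 Å at the transition state, and the path ends with B8-O3 measuring 1.37 Å at the product end of the path. The blind forecast of 1.68 Å for B8-O3 at the transition state was 0.11 Å too long, which counts as a hit. The carbon-boron link remains, with C1-B8 measuring 1.60 Å at the reactant end of the path and C1-B8 measuring 1.76 Å at the transition state. The forecast of 1.75 Å for C1-B8 was 0.01 Å too short, which counts as a hit.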